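Which bonds have to be made and broken in `C/[N:3]=[C:2](\C)[O:9][c:5]1cccc(-c2ccoc2)c1>>C[N:3]([C:2](C)=[O:9])[c:5]1cccc(-c2ccoc2)c1`, and what sits at the atoms that take part?

The bond to make is C5-N3, between a ring carbon and the nitrogen, and the bond to break is C5-O9, between that same ring carbon and the oxygen. As drawn, from left to right, this step is a Chapman rearrangement.

Take the left side, `C/[N:3]=[C:2](\C)[O:9][c:5]1cccc(-c2ccoc2)c1`, an imidate. C2 carries a methyl group, a double bond to N3 and a single bond to O9. N3 carries a methyl group of its own, and that single bond and the double bond to C2 are all it has. O9 stands between C2 and C5 and has two single bonds. The four reacting atoms therefore lie in one chain, C5, O9, C2, N3. C5 belongs to a benzene ring, and its two ring neighbours each bear a hydrogen. A furan ring, five-membered with one oxygen, sits on the benzene ring meta to C5.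

The right side, `C[C:2](=[O:9])[N:3](C)[c:5]1cccc(-c2ccoc2)c1`, is an amide. N3 has three single bonds, to its methyl group, to C2 and to C5. C2-N3 drops to a single bond, and O9-C2 rises to a double bond. On this side O9 has C2 as its one partner, and the chain of reacting atoms reads O9, C2, N3, C5.

By reaction energy is meant the difference between the reactant and the product, each at its lowest located minimum; the comparison is of electronic energies in the gas phase; one set of geometries, optimised at B3LYP-D3(BJ)/def2-SVP, serves both levels. At B3LYP/def2-SVP this step's reaction energy is -19.2 kcal/mol; at B3LYP-D3(BJ)/def2-SVP it is -21.2 kcal/mol, a shift of -2.0 kcal/mol. For this class (151 counted steps), shifts run from -3.4 kcal/mol to -1.7 kcal/mol in eight cases of ten, with a median of -2.4 kcal/mol; this step is among those counted and lies inside that span. For a further step of this class, the class's rule gives that step's reaction energy at B3LYP-D3(BJ)/def2-SVP as the one at B3LYP/def2-SVP less 2.4 kcal/mol, with a margin of 1.0 kcal/mol, that span's farthest reach from its median; what the margin covers is the shift's spread among the counted steps, not the error of either level. For this step the rule yields -19.2 kcal/mol less 2.4 kcal/mol, that is -21.6 kcal/mol; the calculation at B3LYP-D3(BJ)/def2-SVP has -21.2 kcal/mol, a gap of 0.4 kcal/mol, inside the margin.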